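Notes to self on this pair.

`COC(=O)O[C:8]1=[C:7](C(=O)OC)[C:4](=[O:3])[C:9](=[O:2])[O:5]1>>COC(=O)O[C:8]([C:7](C(=O)OC)=[C:4]=[O:3])=[O:5].[C-:9]#[O+:2]`

`COC(=O)[C:7]1=[C:8](Cl)[O:5][C:9](=[O:2])[C:4]1=[O:3]>>COC(=O)[C:7]([C:8](Cl)=[O:5])=[C:4]=[O:3].[C-:9]#[O+:2]`

The pair shown is made of two reactions of a single class: each time, from left to right as drawn, a loss of carbon monoxide from a furan-2,3-dione to an alpha-oxoketene.

One swap separates the two: the group on C8 is methoxycarbonyloxy in the methoxycarbonyloxy member and chloro in the chloro member. The left-hand side of each reaction is a single molecule with a five-membered ring. Going round the ring: O5, C8, C7, C4, C9, with the ring double bond between C7 and C8. The right-hand side is two molecules: an open-chain alpha-oxoketene and carbon monoxide.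

The bond changes are common to both members. O5-C9 is gone and C9-C4 is gone, so C9 and O2 stand apart as the carbon monoxide, with C9-O2 drawn as a triple bond. No new pair of atoms is joined. O5-C8 rises to a double bond, which makes C8 a carbonyl carbon. C4-C7 rises to a double bond, which gives the ketene chain of C7, C4 and O3. C7-C8 drops to a single bond.

Now the changed group. In the methoxycarbonyloxy member it is bonded to C8 through an oxygen atom, in the chloro member through the chlorine atom. On the left-hand side it sits on C8 as a ring carbon, and on the right-hand side it sits on C8 as the carbonyl carbon of the open chain. On both sides it stands directly on an atom whose bonds change.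

Gas phase and electronic energy are common to the four reaction energies; either member's reaction energy is a difference between the separate, relaxed molecules of the two sides: right-hand side less left-hand side; reactants and products keep the structures optimised at B3LYP-D3(BJ)/def2-SVP, at whichever level their energy is computed; two reaction energies within 1.0 kcal/mol of each other are too close to call; otherwise the more negative one is named as the lower.

Taken at M06-2X/def2-TZVP, the reaction energy is 5.6 kcal/mol in the methoxycarbonyloxy member's case and 2.2 kcal/mol in the chloro member's; the two differ by 3.4 kcal/mol, with the chloro member the lower.

At ωB97M-V/def2-TZVP, 5.6 kcal/mol is computed as the reaction energy of the methoxycarbonyloxy member, 1.7 kcal/mol as that of the chloro member: a difference of 3.9 kcal/mol, and the chloro member lies lower.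

On paper, the chloro member's reaction forwards and the methoxycarbonyloxy member's backwards add up to an exchange, whose energy is the chloro member's reaction energy less the methoxycarbonyloxy member's.

As the level changes, the methoxycarbonyloxy member's reaction energy shifts by 0.0 kcal/mol, the chloro member's by -0.5 kcal/mol: the difference goes from -3.4 kcal/mol to -3.9 kcal/mol, a change of 0.5 kcal/mol.

For this class the count runs over 391 pairs, which draw on 284 reactions: a reaction energy shifts by 0.7 kcal/mol in the median, a difference by 0.2 kcal/mol (sizes only); eight in ten differences change by 0.8 kcal/mol at most; for the 229 pairs that can be ranked at M06-2X/def2-TZVP, the ranking at ωB97M-V/def2-TZVP is the same in 212, reversed in none and too close to call in 17; the pairs counted for the class include this pair.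

For one more pair from the class, take the difference at ωB97M-V/def2-TZVP to be its value at M06-2X/def2-TZVP: within 0.8 kcal/mol of that value eight times out of ten; in 212 of the 229 ranked pairs the lower member stays the same; for a single reaction energy the median shift is 0.7 kcal/mol: at least twice a difference's 0.2 kcal/mol; the counts compare one setting with the other and give no verdict on either level.

The rule, applied to this pair, misses by 0.5 kcal/mol, within the 0.8 kcal/mol allowed; at M06-2X/def2-TZVP as at ωB97M-V/def2-TZVP, the lower reaction energy belongs to the chloro member.

How often such an estimate holds was counted on some computed cases of the class; for further cases it may hold less often.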